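We start with the five-membered ring of `C[N:1]1[C:7](=[O:6])[C:5](=O)[C:2](Cl)=[C:8]1[Si](C)(C)C`. N1 carries a methyl group, C8 beside it carries the trimethylsilyl group, and C2 carries the chlorine. C5 and C7 are neighbouring carbonyl carbons, with O6 on C7. C7 is the atom to watch, bound in the ring to N1 and to C5. Written out, the step is `C[Si](C)(C)[C:8]1=[C:2](Cl)[C:5](=O)[C:7](=[O:6])[N:1]1C>>C[Si](C)(C)/[C:8](=[N:1]\C)[C:2](Cl)=[C:5]=O.[C-:7]#[O+:6]`. As drawn, from left to right, this step is a loss of carbon monoxide from a pyrrole-2,3-dione to an imidoylketene.

C7 leaves with O6, so N1-C7 breaks and C7-C5 breaks. C7-O6 ends up as the triple bond of the free molecule. What stays behind is an open chain: N1-C8 rises to a double bond, C5-C2 rises to a double bond, and C2-C8 drops to a single bond. C2 keeps its chlorine and C8 its trimethylsilyl group.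

How high is the saddle point of this step, and what number does each level put on it? The saddle point and the minima on both sides are optimised at B3LYP-D3(BJ)/def2-SVP, and every other level here is a single point on those structures. Here the level is B3LYP-D3(BJ)/def2-SVP in the gas phase, energies are told in electronic energy and a barrier is measured from the reactant at its lowest located minimum, save where something else is named. For the optimised structures the calculation finds a 54.7 kcal/mol barrier in electronic energy above the reactant at its lowest located minimum at B3LYP-D3(BJ)/def2-SVP in the gas phase. The first single point keeps the basis set and gives a 55.1 kcal/mol barrier in electronic energy above the reactant at its lowest located minimum at B3LYP/def2-SVP//B3LYP-D3(BJ)/def2-SVP in the gas phase. The second has another functional and another basis set, and it gives a 56.6 kcal/mol barrier in electronic energy above the reactant at its lowest located minimum at ωB97X-D/6-311+G(d,p)//B3LYP-D3(BJ)/def2-SVP in the gas phase.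

Now the reaction energies. For the optimised structures we have a 50.9 kcal/mol reaction energy in electronic energy between the separate, relaxed molecules of the two sides at B3LYP-D3(BJ)/def2-SVP in the gas phase. The first single point yields a 46.8 kcal/mol reaction energy in electronic energy between the separate, relaxed molecules of the two sides at B3LYP/def2-SVP//B3LYP-D3(BJ)/def2-SVP in the gas phase. The second yields a 45.5 kcal/mol reaction energy in electronic energy between the separate, relaxed molecules of the two sides at ωB97X-D/6-311+G(d,p)//B3LYP-D3(BJ)/def2-SVP in the gas phase.

How large is each shift in the barrier against the level of the geometry? We take the dispersion term to begin with. At B3LYP-D3(BJ)/def2-SVP, in electronic energy, the D3(BJ) dispersion term moves the barrier, counted from the reactant at its lowest located minimum, by 0.4 kcal/mol: the two values count as about the same. The other functional and basis set come next. From B3LYP-D3(BJ)/def2-SVP to ωB97X-D/6-311+G(d,p)//B3LYP-D3(BJ)/def2-SVP the barrier, counted from the reactant at its lowest located minimum, rises by 1.9 kcal/mol; both barriers are in electronic energy in the gas phase.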